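Student: What can I read off this step from its structures, atom by atom?

Tutor: Start from the drawing, `CC(=O)O[c:7]1nc[cH:4][n:8][n:1]1.c1cc(C[C:2]#[CH:5])co1>>CC(=O)O[c:7]1nc[cH:4][cH:5][c:2]1Cc1ccoc1.[N:8]#[N:1]`. The left-hand ring, `CC(=O)O[c:7]1nc[cH:4][n:8][n:1]1`, has six atoms, three of them nitrogen, and N1 and N8 are bonded to each other. C7 stands between N1 and the third ring nitrogen and carries an acetoxy group through its oxygen. C4 stands between N8 and a ring carbon and carries hydrogen. The second reactant, `c1cc(C[C:2]#[CH:5])co1`, is an alkyne. C5, at the end of its triple bond, carries hydrogen, and C2 carries a methylene group that links it to a five-membered furan ring.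

The step drawn here, read from left to right, is a Diels-Alder reaction of a triazine or pyridazine with an alkyne in which dinitrogen leaves in the same kinetic step. From the saddle point the path followed at this level leads down to the aromatic ring and dinitrogen and passes the bicyclic adduct's geometry without stopping at a minimum.

Now the right-hand side, which holds two molecules. The first is `CC(=O)O[c:7]1nc[cH:4][cH:5][c:2]1Cc1ccoc1`, a pyridine ring with one nitrogen, and the second is `[N:8]#[N:1]`, dinitrogen. Two bonds are new: C7-C2 and C4-C5, each joining a carbon of the triazine to a carbon of the alkyne. Two bonds are gone: C7-N1 and N8-C4, which held the nitrogen pair in the ring. N1 and N8 leave bonded to each other, drawn with a triple bond between them. C2-C5, drawn as a triple bond in the alkyne, is a ring bond of the pyridine on the product side. In that ring, C7 with its acetoxy group is the neighbour of C2 with its methylene group and furan ring. C4 and C5 are neighbours as well, and each carries hydrogen.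

The geometries come from B3LYP-D3(BJ)/def2-SVP and stay the same at both levels; all energies are electronic energies in the gas phase; each reaction energy is taken between the separate, relaxed molecules of the two sides. From M06-2X/def2-TZVP to ωB97M-V/def2-TZVP this step's reaction energy goes from -101.7 kcal/mol to -103.4 kcal/mol; the shift is -1.7 kcal/mol. In this class, with 296 steps counted, the shift has a median of -1.4 kcal/mol, eight of ten from -1.8 kcal/mol to -0.9 kcal/mol; this step is among those counted and lies inside that span. For a further step in this class, the estimate of the reaction energy at ωB97M-V/def2-TZVP is the value at M06-2X/def2-TZVP less 1.4 kcal/mol, usually to within 0.5 kcal/mol, as far as that span reaches from the median; such a margin covers the move from one level to the other and says nothing of the error left at the second. This step by the rule: -101.7 kcal/mol less 1.4 kcal/mol comes to -103.1 kcal/mol, where ωB97M-V/def2-TZVP gives -103.4 kcal/mol; the two values lie 0.3 kcal/mol apart, inside the margin; if the 1.4 kcal/mol is left out, the gap comes to 1.7 kcal/mol.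

How often such an estimate holds was counted on some computed cases of the class; for further cases it may hold less often.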